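`[H]/N=[C:9]1\[O:1][CH2:5][C@@H:4]1O`

The bonds to be made and broken lie between the labelled atoms O1, C4, C5 and C9 of `[H]/N=[C:9]1\[O:1][CH2:5][C@@H:4]1O>>[O:1]=[CH2:5].N=[C:9]=[CH:4]O`. Sorted by what happens to the bonds, this step stands with steps that start from one molecule, from two public data sets, recomputed alike, in which likewise a carbon-carbon bond breaks, a carbon-oxygen bond breaks, a carbon-carbon single bond becomes a double bond and a carbon-oxygen single bond becomes a double bond. The sorting looks at the changing bonds and at which of them share an atom, at nothing beyond in the molecule; the members hold up to 9 non-hydrogen atoms. The reactant, `[H]/N=[C:9]1\[O:1][CH2:5][C@@H:4]1O`, is an oxetane: a four-membered ring built from O1, C5, C4 and C9. The ring oxygen O1 is bonded to the methylene carbon C5 and to C9, and it carries nothing beyond these two ring bonds. Outside the ring, C9 has a double bond to an imine nitrogen, and that nitrogen bears one hydrogen. C4 stands between C5 and C9 and bears a hydroxyl group and one hydrogen, which makes it the one stereocentre of the drawing. C5 bears two hydrogens. Of the four ring bonds, C4-C5 and O1-C9 lie opposite each other, and these are the two that break. The other two ring bonds remain and change in order: C4-C9 rises to a double bond, and C5-O1 rises to a double bond. The ring is gone from both products. One is formaldehyde, `[CH2:5]=[O:1]`, with its new carbonyl group between C5 and O1. The other is the ketenimine `N=[C:9]=[CH:4]O`, in which C9 now bears two double bonds, one to nitrogen and one to C4, and C4 bears the hydroxyl group. Both barriers are electronic energies in the gas phase, counted from the minimum at the reactant end of the path, on geometries from B3LYP-D3(BJ)/def2-SVP. The barrier of this step: 64.6 kcal/mol at M06-2X/def2-TZVP; 65.4 kcal/mol at ωB97M-V/def2-TZVP; the move, +0.8 kcal/mol. Among the 99 steps of its class computed alike the median move is -0.9 kcal/mol; between -1.5 kcal/mol and +0.7 kcal/mol lie eight of ten: this step lies over the upper end of that span. A median move of -0.9 kcal/mol is less than the scatter around it: the allowance counts for more than the median; for a next step computed alike expect the barrier at ωB97M-V/def2-TZVP within 1.6 kcal/mol of its barrier at M06-2X/def2-TZVP plus the class's median: eight of ten or more of the counted steps lay inside. With nothing added this step's barriers at M06-2X/def2-TZVP and at ωB97M-V/def2-TZVP lie 0.8 kcal/mol apart; once the median is added the distance is 1.7 kcal/mol (the sum: 63.7 kcal/mol): outside the allowance; on this step the median added makes the miss larger, not smaller. This step is one of the 99 steps counted.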